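Two bonds form and two break in `C[Se:3]c1ccco1.FC(F)(F)[C:7](=[O:2])[O:5][OH:9]>>C[Se@@:3](c1ccco1)=[O:9].FC(F)(F)[C:7]([OH:2])=[O:5]`: Se3-O9 and H9-O2 form, O9-H9 and O9-O5 break.

As drawn, from left to right, this step is an oxidation of a selenide to the selenoxide by a peracid.

Read off the drawing, O9 parts from O5 and ends on Se3, which keeps its methyl group and its five-membered ring. H9 parts from O9 and ends on O2. At C7, which carries the trifluoromethyl group, C7-O2 drops to a single bond and O5-C7 rises to a double bond.

The saddle point of this step and the minima on both sides were optimised at B3LYP-D3(BJ)/def2-SVP, and every other level is a single point on those geometries. Two questions stand open. How far does the barrier differ from level to level? And how large is each barrier and each reaction energy?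

The setting, unless another is named: electronic energy, B3LYP-D3(BJ)/def2-SVP, the gas phase, with a barrier measured from the complex of the two partners.

Take the shifts one level at a time. What does B3LYP-D3(BJ)/6-31G(d) do to the barrier? With B3LYP-D3(BJ)/def2-SVP as the reference, B3LYP-D3(BJ)/6-31G(d)//B3LYP-D3(BJ)/def2-SVP gives a barrier, counted from the complex of the two partners, that is 1.6 kcal/mol lower, in electronic energy in the gas phase.

Now another functional enters, and another basis set with it. What does M06-2X/def2-TZVP do? With B3LYP-D3(BJ)/def2-SVP as the reference, M06-2X/def2-TZVP//B3LYP-D3(BJ)/def2-SVP gives a barrier, counted from the complex of the two partners, that is 6.6 kcal/mol higher, in electronic energy in the gas phase.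

Then a third functional enters, on the basis set of the geometry's own level. What does PBE0-D3(BJ)/def2-SVP do? With B3LYP-D3(BJ)/def2-SVP as the reference, PBE0-D3(BJ)/def2-SVP//B3LYP-D3(BJ)/def2-SVP gives a barrier, counted from the complex of the two partners, that is 2.0 kcal/mol higher, in electronic energy in the gas phase.

One remaining level keeps that functional and changes the basis set. What does PBE0-D3(BJ)/def2-TZVP do? With B3LYP-D3(BJ)/def2-SVP as the reference, PBE0-D3(BJ)/def2-TZVP//B3LYP-D3(BJ)/def2-SVP gives a barrier, counted from the complex of the two partners, that is 2.2 kcal/mol lower, in electronic energy in the gas phase.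

With the shifts settled, how high is the barrier itself at each level, in the same order? Keeping the structures of the saddle point and of the minima on both sides as B3LYP-D3(BJ)/def2-SVP gave them, the barrier in electronic energy above the complex of the two partners in the gas phase is 12.7 kcal/mol at B3LYP-D3(BJ)/def2-SVP, 11.1 kcal/mol at B3LYP-D3(BJ)/6-31G(d), 19.3 kcal/mol at M06-2X/def2-TZVP, 14.7 kcal/mol at PBE0-D3(BJ)/def2-SVP and 10.5 kcal/mol at PBE0-D3(BJ)/def2-TZVP.

One question remains: how much energy separates the two ends of the path? The calculation starts from a reaction energy of -37.1 kcal/mol in electronic energy between the minima at the two ends of the path at B3LYP-D3(BJ)/def2-SVP in the gas phase. Beside it stands a reaction energy of -34.6 kcal/mol in electronic energy between the minima at the two ends of the path at B3LYP-D3(BJ)/6-31G(d)//B3LYP-D3(BJ)/def2-SVP in the gas phase. The next level in the order brings a reaction energy of -42.1 kcal/mol in electronic energy between the minima at the two ends of the path at M06-2X/def2-TZVP//B3LYP-D3(BJ)/def2-SVP in the gas phase. Then come a reaction energy of -37.8 kcal/mol in electronic energy between the minima at the two ends of the path at PBE0-D3(BJ)/def2-SVP//B3LYP-D3(BJ)/def2-SVP in the gas phase and a reaction energy of -43.6 kcal/mol in electronic energy between the minima at the two ends of the path at PBE0-D3(BJ)/def2-TZVP//B3LYP-D3(BJ)/def2-SVP in the gas phase. M06-2X/def2-TZVP puts the barriers of this class too high, and here B3LYP-D3(BJ)/def2-SVP happens to be the better guide: in the gas phase it gives this step an electronic barrier of 12.7 kcal/mol above the complex of the two partners.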